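`CC(=O)O/[CH:9]=[CH:5]/[CH:6]=[CH:3]/C.N#C[C:2]#[CH:7]`

Bonds to make, C3-C7 and C9-C2, and bonds to rewrite, all labelled in this drawing: `CC(=O)O/[CH:9]=[CH:5]/[CH:6]=[CH:3]/C.N#C[C:2]#[CH:7]>>CC(=O)O[C@H:9]1[CH:5]=[CH:6][C@@H:3](C)[CH:7]=[C:2]1C#N`. The step drawn here, read from left to right, is a Diels-Alder reaction with an alkyne as the dienophile.

Notes for later me: two bonds form, C3-C7 and C9-C2, and none breaks outright. The other four changes are changes of bond order. C5-C9 and C3-C6 start as the two double bonds of the diene, and each drops to a single bond. C6-C5 starts as the single bond between them and rises to a double bond. C7-C2 starts as the triple bond of the alkyne and ends as a double bond.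

Now who is who. The diene `C/[CH:3]=[CH:6]/[CH:5]=[CH:9]/OC(C)=O` is an open chain whose four diene carbons run C9, C5, C6, C3. C9 carries one hydrogen and the acetoxy group, joined through its ester oxygen. C3 carries one hydrogen and a methyl group. C5 and C6 carry one hydrogen each. The dienophile `[CH:7]#[C:2]C#N` is a terminal alkyne: C7 is the end carbon with its one hydrogen, and C2 is the inner alkyne carbon, carrying the cyano group. Pairing to keep straight: the methyl-bearing C3 bonds to the hydrogen-bearing C7, and the acetoxy-bearing C9 bonds to the cyano-bearing C2. At the transition state the reacting atoms C9, C5, C6, C3, C7 and C2 form a ring of six atoms.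

New in `CC(=O)O[C@H:9]1[CH:5]=[CH:6][C@@H:3](C)[CH:7]=[C:2]1C#N` is a six-membered carbon ring with double bonds C6-C5 and C7-C2. C9 and C3 are now its saturated ring atoms, each drawn with a defined configuration: C9 bears hydrogen and acetoxy, C3 hydrogen and methyl.

Gas phase, electronic energies, barriers from the separated molecules; the geometries come from B3LYP-D3(BJ)/def2-SVP. The barrier of this step: 8.1 kcal/mol at B3LYP-D3(BJ)/def2-SVP; 15.5 kcal/mol at ωB97M-V/def2-TZVP; the move, +7.4 kcal/mol. Over 78 steps of the class, computed alike, that change has a median of +5.5 kcal/mol; its middle eight tenths run from +3.9 kcal/mol to +7.8 kcal/mol: this step lies inside that span. What to allow for on a next step of this class computed alike: 2.3 kcal/mol around the barrier at B3LYP-D3(BJ)/def2-SVP with the class's median added, as in eight of ten or more of these steps. For this step too the sum came within the allowance: 13.6 kcal/mol, 1.9 kcal/mol from its barrier at ωB97M-V/def2-TZVP; without the median added the miss is 7.4 kcal/mol; this step is one of the 78 steps counted.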